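Start with what hangs on the ring of `Cl[C:8]1=[CH:5][C@H:2](c2ccccc2)[N:4]=[N:3][CH2:6]1`. C2 carries a phenyl group and one hydrogen, and it is a stereocentre. C6 is a methylene, with two hydrogens and no other group. C8 carries the chlorine, and C5 carries one hydrogen. The two nitrogens, N3 and N4, are bonded to each other by a double bond. N4 is bonded to C2, and N3 is bonded to C6. The other double bond of the ring joins C5 and C8. Counting round gives a six-membered ring: C2, C5, C8, C6, N3, N4. So each nitrogen hangs on a carbon one bond away from the carbon-carbon double bond, C2 at the C5 end and C6 at the C8 end.

The reaction as drawn is `Cl[C:8]1=[CH:5][C@H:2](c2ccccc2)[N:4]=[N:3][CH2:6]1>>Cl[C:8](/[CH:5]=[CH:2]\c1ccccc1)=[CH2:6].[N:4]#[N:3]`. Reading across, one molecule goes in and two come out. The two nitrogens leave the ring as dinitrogen, and what remains is an open chain of four carbons: C6, C8, C5, C2. The phenyl group stands at the C2 end of that chain. Two bonds break, C2-N4 and C6-N3. C2-C5 rises to a double bond, C8-C6 rises to a double bond, and C5-C8 drops to a single bond. The carbon chain ends up as a diene with C6 as its terminal methylene. N3-N4 becomes the triple bond of dinitrogen. C2 stops being a stereocentre, and the diene is drawn with a cis C2-C5 double bond. How high is the barrier to this break-up?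

No structure was relaxed in a solvent: each number there rests on single points at the gas-phase geometries and is set against the gas phase; energies are electronic, at B3LYP-D3(BJ)/def2-SVP, the barrier counted from the minimum at the reactant end of the path; 0.5 kcal/mol or less counts as about the same. For this loss of dinitrogen the calculation gives a barrier of 9.5 kcal/mol in the gas phase. Acetonitrile raises the barrier by 2.0 kcal/mol in the conductor-like model and raises it by 2.7 kcal/mol in SMD. The chlorine stays on C8 in the reactant and in the diene. Toluene raises the barrier by 1.1 kcal/mol in the conductor-like model and raises it by 1.5 kcal/mol in SMD. The phenyl group stays on C2 in both structures. Acetonitrile leaves the barrier 0.9 kcal/mol above where toluene leaves it, both in the conductor-like model. By charge is meant the IAO charge. The labelled atoms are C2, C5, C8, C6, N3 and N4, the ring atoms of the reactant as drawn: C2-N4 and C6-N3 break, C2-C5 and C8-C6 rise to double bonds, C5-C8 drops to a single bond, and N3-N4 becomes a triple bond. At the transition state the labelled atoms bear about as much charge, signs aside, as at the reactant end of the path. Of every 100 steps computed alike whose labelled atoms bear about as much charge, signs aside, at the transition state, acetonitrile in the conductor-like model lowers the barrier in 54, leaves it about the same in 33 and raises it in 13: this step is one of the 13 with the higher barrier; in SMD acetonitrile raises this step's barrier.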